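A: How high is the barrier to turning this amide?

B: Start from the drawing. `c1c(-c2c[c:1]([C:6]([N:4]3[CH2:7][C@H](C[C@@H](NC(OC)=O)[CH2:3]3)C(Nc3ccc(Cl)cc3)=O)=[O:2])[cH:5]cc2)occ1`

A: What moves?

B: The part that moves is C6-N4, the link from the carbonyl carbon to the ring nitrogen. The step is a rotation about the carbon-nitrogen bond of a tertiary amide.

A: Where do the numbers come from?

B: The origin of the structures and energies is OrbMol v2, which is a neural network potential.

A: Now walk me around that link.

B: C6 carries O2 and a benzene ring at C1, and that ring bears a furan meta to C1. N4 sits in a piperidine ring between the methylenes C3 and C7. C3 neighbours the carbon with the methyl carbamate, and C7 neighbours the carbon with the para-chlorophenyl amide.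

A: Give me the blind forecast first, from the drawing alone.

B: The forecaster reasoned that turning C6-N4 broke the donation of the nitrogen lone pair into the carbonyl, a step that cost a dialkyl amide a fair amount. It judged that the aryl ring on C6 competed only weakly for the carbonyl and that, with the furan meta and nothing ortho, the ring neither raised the ground state nor blocked the path. It pictured that ring twisted out of the amide plane at the start and conjugating somewhat better at the saddle, which trimmed the barrier a little, while nothing around the lone molecule stabilised the polar planar form. It saw C3 and C7 as ring methylenes with almost identical local surroundings, and it looked to long-range electrostatics or a hydrogen bond from a substituent's nitrogen-hydrogen to O2 for any energy gap. Taking the start as the reference, perhaps the better arranged form, it placed the end a little above it. At the saddle, with the lone pair no longer feeding the carbonyl, it had C6-N4 stretching towards a single bond.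

A: And the calculation?

B: Values are gas-phase electronic energy, counted from the first minimum. It finds a climb of 8.3 kcal/mol to the saddle point and a barrier of 10.1 kcal/mol for the way back. The path was traced from a single starting conformer. On the barrier the forecaster offered 14.0 kcal/mol, which is 5.7 kcal/mol too high. Counted from the start, the final form is 1.8 kcal/mol lower. On end minus start the forecaster said 0.5 kcal/mol, which is 2.3 kcal/mol too high.

A: What happens along the moving link itself?

B: C6-N4 is 1.37 Å in the first minimum, 1.44 Å in the transition state and 1.38 Å in the second minimum. On the axis at the transition state the forecaster gave 1.45 Å, which is 0.01 Å too long.

A: And the bonds on the carbonyl carbon?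

B: At the transition state C6-O2 comes to 1.21 Å; it is 1.21 Å in the first minimum and 1.22 Å in the second minimum. C6-C1 is 1.50 Å in the first minimum, 1.49 Å at the saddle point and 1.50 Å in the second minimum. C6-C1 turns as well on the way. At the saddle point the twist about C6-C1 (zero when flat) comes to about 15°; it is about 80° in the first minimum and about 45° in the second minimum.

A: How does the ring nitrogen respond?

B: At the saddle point the sum of the three bond angles at N4 comes to about 335°; it is 359° in the first minimum and 351° in the second minimum.

A: Where do the methylenes travel?

B: In the first minimum C7 stands on the side of O2, and in the second minimum C3 does. The torsion angle O2-C6-N4-C7 goes from about 10° through 60° at the transition state to about 150°. At the saddle point the dihedral angle O2-C6-N4-C3 comes to -65°; it is about -160° in the first minimum and about 5° in the second minimum. At the transition state C7 and C3 straddle the carbonyl plane and lean toward O2.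

A: How firm are these energies?

B: The potential approximates ωB97M-V in def2-TZVPD.

A: Is there another saddle point on the way round?

B: Only one of the two paths over the top was calculated.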